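`C[Si](C)(C)O[C:1]1=[C:9](C)[CH2:3][O:7][C:8](=O)[CH2:4]1>>C[Si](C)(C)O[C:1]([C:9](C)=[CH2:3])=[CH2:4].O=[C:8]=[O:7]`

`CC(=O)O[C:1]1=[C:9](C)[CH2:3][O:7][C:8](=O)[CH2:4]1>>CC(=O)O[C:1]([C:9](C)=[CH2:3])=[CH2:4].O=[C:8]=[O:7]`

Read from left to right, both reactions drawn here are of one class: each is a retro-hetero-Diels-Alder loss of carbon dioxide from a 3,6-dihydro-2-pyranone to a diene.

Both members share the same core: a six-membered ring of five carbons and one oxygen, closed by an ester link. In that link, C8 carries a carbonyl oxygen outside the ring and is bonded to the ring oxygen O7 and to the methylene C4. On its other side, O7 is bonded to the methylene C3. The ring double bond joins C1 and C9, and C9 carries a methyl group. In each reaction two ring bonds break, C4-C8 and C3-O7, and no new bond forms between atoms not already joined. C4-C1 rises to a double bond, C9-C3 rises to a double bond, and C1-C9 drops to a single bond. O7-C8 also rises to a double bond. The one group that changes sits on C1, attached through its oxygen: a trimethylsiloxy group in the trimethylsiloxy member, an acetoxy group in the acetoxy member. C1 keeps all its neighbours, and it stands next to C4, one end of the breaking C4-C8 bond. Each reaction gives carbon dioxide, built from C8, O7 and the carbonyl oxygen, and an open-chain diene with its double bonds at C4-C1 and C9-C3, still carrying the methyl group on C9 and the varied group on C1.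

Both kinds of energy are asked on one set of geometries, optimised at B3LYP-D3(BJ)/def2-SVP, with the harmonic frequencies from there; the level B3LYP-D3(BJ)/def2-SVP and the gas phase hold for every barrier here; gaps of 1.0 kcal/mol or less are left uncalled; the two barriers have one kind of zero: the reactant at its lowest located minimum; for the free energies every molecule counts as an ideal gas at 1 atm and 298.15 K.

In electronic energy the barrier is 28.8 kcal/mol for the trimethylsiloxy member and 39.4 kcal/mol for the acetoxy member; the gap is 10.6 kcal/mol, and the lower barrier is the trimethylsiloxy member's.

The barriers in free energy are 28.4 kcal/mol for the trimethylsiloxy member and 37.3 kcal/mol for the acetoxy member: the two lie 8.9 kcal/mol apart, and the trimethylsiloxy member has the lower barrier.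

The barriers move by -0.4 kcal/mol for the trimethylsiloxy member and by -2.1 kcal/mol for the acetoxy member between electronic energy and free energy; the acetoxy member's barrier less the trimethylsiloxy member's makes a gap of +10.6 kcal/mol before the change and of +8.9 kcal/mol after, a move of 1.7 kcal/mol.

Among 387 counted pairs that 306 reactions of the class form, by size, the median move is 2.1 kcal/mol for a barrier and 0.5 kcal/mol for a gap, and eight gaps of ten move by 1.1 kcal/mol or less; the order that is called in electronic energy, in 267 pairs, stands in free energy in 242, is turned round in 1 and is too close to call in 24; the count holds this pair too.

If a further pair of this class is in question, carry the gap over from electronic energy to free energy unchanged and allow 1.1 kcal/mol, which covers eight cases of ten; a single barrier is another matter: its median move, 2.1 kcal/mol, is at least twice the gap's, 0.5 kcal/mol; how true the harmonic treatment is lies outside these numbers.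

Here the gap moves by 1.7 kcal/mol and so lies beyond the 1.1 kcal/mol that eight of ten keep; the order of the two holds, with the trimethylsiloxy member the lower in electronic energy as in free energy.

How often such an estimate holds was counted on some computed cases of the class; for further cases it may hold less often.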